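`c1cc([C@H:2]2[CH:7]=[CH:8][CH2:5]2)ccn1>>c1cc(/[CH:2]=[CH:7]/[CH:8]=[CH2:5])ccn1`

`CC(C)(C)O[C@H:2]1[CH:7]=[CH:8][CH2:5]1>>CC(C)(C)O/[CH:2]=[CH:7]/[CH:8]=[CH2:5]`

The two reactions drawn here belong to one class: read from left to right, each is an electrocyclic ring opening of a cyclobutene.

Same in both the 4-pyridyl member and the tert-butoxy member: the reactant is a cyclobutene, a four-membered carbon ring made of C2, C7, C8 and C5. C7 and C8 carry the ring's double bond, C5 is a methylene, and C2 is a ring carbon with one hydrogen and one substituent. The bond changes are also shared. C2-C5 breaks, and that opens the ring. No new bond forms between atoms that start out unconnected. C2-C7 rises to a double bond. C8-C5 rises to a double bond. C7-C8 drops to a single bond.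

The one thing changed between the members is the group on C2, so it sits directly on an atom that loses a bond. In the 4-pyridyl member, C2 is attached to a pyridine ring through the ring carbon opposite the nitrogen. In the tert-butoxy member, C2 is attached to an oxygen, which in turn carries a tertiary butyl group. Products: open-chain dienes, a dienyl pyridine from the 4-pyridyl member and a dienyl ether from the tert-butoxy member. The group stays on C2 at one end of the chain, drawn trans across the C2-C7 double bond, with the C5 methylene at the other end.

The two barriers have the same kind of zero: the reactant at its lowest located minimum; the numbers compared are barriers at B3LYP-D3(BJ)/def2-SVP in the gas phase; a gap is called only where it is larger than 1.0 kcal/mol; each structure is optimised at B3LYP-D3(BJ)/def2-SVP, and the harmonic frequencies are computed on it at the same level; to get the zero-point-corrected energy, the harmonic vibrations' zero-point energy is added to the electronic energy.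

In electronic energy the calculation gives 28.1 kcal/mol for the 4-pyridyl member and 23.4 kcal/mol for the tert-butoxy member; between the two lies a gap of 4.7 kcal/mol, the tert-butoxy member being the lower.

The 4-pyridyl member comes to a barrier of 26.5 kcal/mol in the zero-point-corrected energy, the tert-butoxy member to one of 21.8 kcal/mol: the two lie 4.7 kcal/mol apart, and the tert-butoxy member has the lower barrier.

Going from electronic energy to the zero-point-corrected energy, the barrier of the 4-pyridyl member moves by -1.6 kcal/mol, that of the tert-butoxy member by -1.6 kcal/mol: taken as the tert-butoxy member's barrier less the 4-pyridyl member's, the gap is -4.7 kcal/mol before the change and after, the same to the tenth.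

Across 177 counted pairs of 120 reactions in this class, a single barrier moves by a median of 1.8 kcal/mol, the gap of a pair by a median of 0.1 kcal/mol, signs left aside; eight of ten gaps stay within 0.3 kcal/mol; where the gap is called in electronic energy, in 110 pairs, the order holds in the zero-point-corrected energy in 109, turns in none and is too close to call in 1; this pair is among those counted.

For a further pair of this class, the gap in the zero-point-corrected energy is usually found within 0.3 kcal/mol of the gap in electronic energy; the barriers themselves move at least twice as far: 1.8 kcal/mol in the median against 0.1 kcal/mol; these numbers are on the change of the kind of energy alone, not on how true the harmonic treatment is.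

With 0.0 kcal/mol, the move of this pair's gap lies within the allowance of 0.3 kcal/mol; the order of the two holds, with the tert-butoxy member the lower in electronic energy as in the zero-point-corrected energy.

How often such an estimate holds was counted on some computed cases of the class; for further cases it may hold less often.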